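What does the barrier of this step come to in two kinds of calculation, and what should I allow for on a next step of its kind?

Let us begin at the reacting atoms of `[CH:5]#[N+:9][CH2-:4].C[C:7]#[C:1]c1cccc(F)c1>>C[C:7]1=[C:1](c2cccc(F)c2)[CH2:4][N:9]=[CH:5]1`. The step drawn here, read from left to right, is a 1,3-dipolar cycloaddition of a nitrile ylide to an alkyne. In the ylide `[CH:5]#[N+:9][CH2-:4]`, C5 carries one hydrogen and is triple-bonded to the positive N9, and C4, on the other side of N9, is a methylene end with the formal negative charge. In the alkyne `C[C:7]#[C:1]c1cccc(F)c1`, C7 bears a methyl group and C1 bears an aromatic ring with a fluorine meta to the point of attachment. Two bonds form: C5-C7 joins one end of the ylide to the methyl-bearing alkyne carbon, and C4-C1 joins the other end to the aryl-bearing one. The product `C[C:7]1=[C:1](c2cccc(F)c2)[CH2:4][N:9]=[CH:5]1` is a five-membered ring with one nitrogen. In it, C7 and C1 share a double bond, C7 bears the methyl group and C1 the aromatic ring, C4 is a ring methylene, and N9, now neutral, has a double bond to C5.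

The geometries come from B3LYP-D3(BJ)/def2-SVP; the barriers, electronic energies in the gas phase, count from the separated molecules. This step's barrier reads 10.7 kcal/mol at M06-2X/def2-TZVP and 10.1 kcal/mol at ωB97M-V/def2-TZVP, a move by -0.6 kcal/mol. Of its class 143 steps are computed alike: for them that move has a median of -0.4 kcal/mol, and eight of ten lie between -0.7 kcal/mol and 0.0 kcal/mol: this step lies inside that span. The class's median move, -0.4 kcal/mol, is small: what counts on a next step of this class computed alike is the allowance: the barrier at M06-2X/def2-TZVP with the median added came within 0.4 kcal/mol of the barrier at ωB97M-V/def2-TZVP in eight of ten or more of these steps. Taken as it is, this step's barrier at M06-2X/def2-TZVP misses the one at ωB97M-V/def2-TZVP by 0.6 kcal/mol; adding the median gives 10.3 kcal/mol and leaves 0.2 kcal/mol: within the allowance. This step is itself among the 143 steps counted.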